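`C/[N:6]=[N+:4](\C)[N-:2]C(=O)C(F)(F)F.C1CC1[CH:8]=[CH2:5]>>C[N:6]1[N:4](C)[N:2](C(=O)C(F)(F)F)[CH2:5][C@H:8]1C1CC1`

`C/[N:6]=[N+:4](\C)[N-:2]C(=O)C(F)(F)F.C[Se][CH:8]=[CH2:5]>>C[Se][C@H:8]1[N:6](C)[N:4](C)[N:2](C(=O)C(F)(F)F)[CH2:5]1`

The two reactions shown share their class: either one, taken from left to right as drawn, is a 1,3-dipolar cycloaddition of an azimine to an alkene.

The single change between the two structures lies in the alkene: the cyclopropyl member has a cyclopropyl ring bonded to C8 through one of its ring carbons, and the methylseleno member has a methylseleno group bonded to C8 through selenium. On the left-hand side of each reaction stand two separate molecules. One is the same azimine in both: a chain of three nitrogens, N6, N4 and N2, in which N6 carries a methyl group and is double-bonded to N4, N4 carries a methyl group and a formal positive charge, and N2 carries a formal negative charge and a trifluoroacetyl group. The other is the alkene, with C8 double-bonded to the methylene end C5. On the right-hand side of each reaction stands one molecule, with a saturated five-membered ring of three nitrogens and two carbons. In both members the bonds N6-C8 and N2-C5 are new on the right-hand side. N6-N4 drops to a single bond, C8-C5 drops to a single bond, and the formal charges on N4 and N2 are gone. The changed group stands directly on C8, one of the atoms whose bonds change: on the left-hand side at the substituted end of the alkene, on the right-hand side on the ring carbon bonded to N6 and C5.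

Both reaction energies are defined alike: the difference between the separate, relaxed molecules of the two sides, with the left-hand side subtracted; the structures of reactants and products were optimised once, at B3LYP-D3(BJ)/def2-SVP, and both levels use them; the four reaction energies are electronic energies, computed for the gas phase; two reaction energies within 1.0 kcal/mol of each other are too close to call; otherwise the more negative one is named as the lower.

The cyclopropyl member has a reaction energy of -42.8 kcal/mol at B3LYP-D3(BJ)/def2-SVP, the methylseleno member one of -42.9 kcal/mol; with a difference of 0.1 kcal/mol no lower member is named.

Taken at ωB97M-V/def2-TZVP, the reaction energy is -44.4 kcal/mol in the cyclopropyl member's case and -43.1 kcal/mol in the methylseleno member's, so that the cyclopropyl member lies 1.3 kcal/mol lower.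

The difference, the methylseleno member's reaction energy less the cyclopropyl member's, is what a formal exchange would cost or give: the methylseleno member's reaction forwards together with the cyclopropyl member's backwards.

The cyclopropyl member's reaction energy shifts by -1.6 kcal/mol between B3LYP-D3(BJ)/def2-SVP and ωB97M-V/def2-TZVP; the methylseleno member's shifts by -0.2 kcal/mol; that takes the difference from -0.1 kcal/mol to +1.3 kcal/mol: a change of 1.4 kcal/mol.

From 222 reactions of this class 300 pairs were formed and counted: 0.8 kcal/mol is the median size of a difference's change, 1.4 kcal/mol that of a reaction energy's shift; in eight pairs out of ten the change is 1.4 kcal/mol or less; ranking is possible at B3LYP-D3(BJ)/def2-SVP for 235 pairs: at ωB97M-V/def2-TZVP the ranking comes out the same in 214, opposite in none, too close to call in 21; the pairs counted for the class include this pair.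

For one more pair from the class, the difference at B3LYP-D3(BJ)/def2-SVP is kept as the estimate at ωB97M-V/def2-TZVP, with 1.4 kcal/mol either way covering eight cases out of ten; the lower member stays the lower in 214 of 235 pairs that can be ranked; for a single reaction energy the median shift is 1.4 kcal/mol: above a difference's 0.8 kcal/mol, yet under twice that; the counts compare one setting with the other and give no verdict on either level.

This pair's own difference changes by 1.4 kcal/mol between the two settings, within the rule's 1.4 kcal/mol; the call is too close at B3LYP-D3(BJ)/def2-SVP; at ωB97M-V/def2-TZVP the lower reaction energy belongs to the cyclopropyl member.

How often such an estimate holds was counted on some computed cases of the class; for further cases it may hold less often.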